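Student: If I only have the two drawn structures, how close can I get to the barrier and to the shape of the transition state before any calculation?

Tutor: Let me walk you through one blind attempt. The forecaster thought at once of an azide adding across a triple bond to close a triazole ring. The forecaster reasoned that the sulfur group should polarise the triple bond toward its unsubstituted end, so that this end would pair most naturally with the outer nitrogen of the azide. It reasoned that the silyl group and the sulfur group would meet at the other end of the new ring, and it expected the contact there to be the longer of the two at the saddle point. For the height of the climb, the forecaster argued that a silyl azide should be rather unreactive and that the sulfur-bearing alkyne would help only mildly. The forecaster assumed as well that the chosen functional would push the value up somewhat. On the position of the saddle point along the path, the forecaster concluded that it would be central.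

Now to the molecules themselves, with names that we can keep: partner A is `C[Si](C)(C)[N:3]=[N+:5]=[N-:9]`, which bears N3, N5 and N9, and partner B is `[CH:6]#[C:1]SC`, which bears C1 and C6. The whole change with its labels is `C[Si](C)(C)[N:3]=[N+:5]=[N-:9].CS[C:1]#[CH:6]>>CS[c:1]1[n:3]([Si](C)(C)C)[n:5][n:9][cH:6]1`. Reading the drawing, N3 carries the silyl group and C1 carries the sulfur group, while C6 carries only a hydrogen. N3-C1 forms, and N9-C6 forms, and the product `CSc1cnnn1[Si](C)(C)C` has a ring of five atoms. At the saddle point the reacting atoms likewise make up a ring of five atoms, and the path has a single stage.

Start with geometry. At the silyl end, the optimised structure has N3-C1 measuring 2.19 Å at the transition state. The forecast of 2.30 Å for N3-C1 was 0.11 Å too long, which counts as a hit. At the hydrogen-bearing end, the same structure shows N9-C6 measuring 2.09 Å. For this second contact, the forecast of 2.15 Å for N9-C6 was 0.06 Å too long, which counts as a hit. Set side by side, N9-C6 at the transition state, 2.09 Å, is shorter than N3-C1, 2.19 Å.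

Lengths tell you where the atoms are; bond orders tell you what the electrons have done. A word on definitions is needed here: the bond orders are of Wiberg's kind, in the IAO basis and the charges are IAO charges, at B3LYP-D3(BJ)/def2-SVP. With that settled, N3-C1 has made 23% of its change in bond order at the transition state, and N9-C6 has made 26% of its change in bond order. The calculation also reports a synchronicity of 0.93 at the transition state. Then the question of where on the path the saddle point lies: the blind forecast that the transition state would be central does not hold: the saddle point is early.

What does it cost to get there? One convention has to be fixed: what follows is electronic energy at ωB97M-V/def2-TZVP on geometries from B3LYP-D3(BJ)/def2-SVP in the gas phase wherever nothing else is named, with each barrier counted from the complex of the two partners. A useful way to look at the cost is to split it into the bending of each partner and what they get back from each other, and in this split the 20.7 kcal/mol of electronic energy to distort partner A, the 9.3 kcal/mol of electronic energy to distort partner B and the electronic interaction energy of -16.0 kcal/mol between them add up to the barrier of 14.0 kcal/mol in electronic energy above the separated molecules at B3LYP-D3(BJ)/def2-SVP in the gas phase. Between the partners, the electronic distortion energy of partner A at B3LYP-D3(BJ)/def2-SVP in the gas phase, 20.7 kcal/mol, is larger than that of partner B, 9.3 kcal/mol.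

The product end of the path is reached with a reaction energy in electronic energy between the minima at the two ends of the path at ωB97M-V/def2-TZVP//B3LYP-D3(BJ)/def2-SVP in the gas phase that comes to -61.9 kcal/mol.

That leaves the height of the climb itself, which is what you asked about at the start. From the complex, the path passes over a 25.2 kcal/mol barrier in electronic energy above the complex of the two partners at ωB97M-V/def2-TZVP//B3LYP-D3(BJ)/def2-SVP in the gas phase. The blind forecast of 24.5 kcal/mol for the barrier in electronic energy above the complex of the two partners at ωB97M-V/def2-TZVP//B3LYP-D3(BJ)/def2-SVP in the gas phase was 0.7 kcal/mol too low, which counts as a hit.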